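Start with who carries what. In `C[Si:7]Cl`, Si7 bears a methyl group and a chlorine atom. In `CC(C)C[SiH3:9]`, Si9 bears an isobutyl group and three hydrogens, one of them H9. The right-hand side is `CC(C)C[SiH2:9][Si@@H:7](C)Cl`, where Si7 carries four groups: the methyl group, the chlorine atom, the former H9 and Si9. Si9 keeps its isobutyl group and two hydrogens. Reading the bonds off the two sides: Si7-Si9 forms, Si7-H9 forms, Si9-H9 breaks.

The step drawn here, read from left to right, is an insertion of a silylene into the Si-H bond of a hydrosilane. The silylene in this step bears a chlorine atom on its silicon.

Open points for these notes: how high is the saddle point between the two ends, how far does that figure move with the kind of energy, and how far with the place the count starts from?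

For everything below, the level is ωB97M-V/def2-TZVP//B3LYP-D3(BJ)/def2-SVP in the gas phase, the energies are given in electronic energy and a barrier is counted from the separated molecules, unless something else is named. The calculation finds a barrier that comes to 3.4 kcal/mol above the separated molecules, in electronic energy at ωB97M-V/def2-TZVP//B3LYP-D3(BJ)/def2-SVP in the gas phase.

Now through the kinds of energy, one at a time. Zero-point energy is the vibrational energy that a molecule keeps even in its lowest state. With that term included, the step shows a barrier that comes to 4.6 kcal/mol above the separated molecules, in electronic energy with zero-point energy at ωB97M-V/def2-TZVP//B3LYP-D3(BJ)/def2-SVP in the gas phase. Enthalpy is next, with a barrier that comes to 3.9 kcal/mol above the separated molecules, in enthalpy at ωB97M-V/def2-TZVP//B3LYP-D3(BJ)/def2-SVP in the gas phase. Free energy brings a barrier that comes to 17.1 kcal/mol above the separated molecules, in free energy (harmonic, 1 atm) at ωB97M-V/def2-TZVP//B3LYP-D3(BJ)/def2-SVP in the gas phase. Handling the low modes after Grimme gives a barrier that comes to 17.8 kcal/mol above the separated molecules, in free energy (low modes after Grimme, 1 atm) at ωB97M-V/def2-TZVP//B3LYP-D3(BJ)/def2-SVP in the gas phase.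

The standard state comes last in this run. The harmonic treatment at the other standard state has a barrier that comes to 15.2 kcal/mol above the separated molecules, in free energy (harmonic, 1 M) at ωB97M-V/def2-TZVP//B3LYP-D3(BJ)/def2-SVP in the gas phase. The Grimme treatment there has a barrier that comes to 15.9 kcal/mol above the separated molecules, in free energy (low modes after Grimme, 1 M) at ωB97M-V/def2-TZVP//B3LYP-D3(BJ)/def2-SVP in the gas phase.

Then the starting point. The two partners also form a complex, and that minimum at the reactant end of the path is a zero of its own. From there the step has a barrier that comes to 8.2 kcal/mol above the complex of the two partners, in electronic energy at ωB97M-V/def2-TZVP//B3LYP-D3(BJ)/def2-SVP in the gas phase. The Grimme treatment from that complex has a barrier that comes to 9.0 kcal/mol above the complex of the two partners, in free energy (low modes after Grimme, 1 atm) at ωB97M-V/def2-TZVP//B3LYP-D3(BJ)/def2-SVP in the gas phase.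

How far apart do the two zeros lie? Counted from the complex of the two partners the barrier in electronic energy at B3LYP-D3(BJ)/def2-SVP in the gas phase is 8.9 kcal/mol higher than counted from the separated molecules. Keep basis-set superposition in mind: with a double-zeta basis, partners that sit close use each other's basis functions, so the complex and the saddle point both come out a few kcal/mol too low relative to the separated molecules.

Last, where the step leads. The step shows a reaction energy of -38.7 kcal/mol between the minima at the two ends of the path, in electronic energy at ωB97M-V/def2-TZVP//B3LYP-D3(BJ)/def2-SVP in the gas phase. The calculation also gives a reaction energy of -37.7 kcal/mol between the minima at the two ends of the path, in electronic energy at B3LYP-D3(BJ)/def2-SVP in the gas phase.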